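How high is the barrier of this step, and how much does the number depend on the level of theory?

Let us start from the drawing, `C[CH2:4][OH:8].FC(F)[C:1](C1CC1)=[O:6]>>C[CH:4]=[O:8].FC(F)[C@H:1](C1CC1)[OH:6]`. On the left, C4 carries a methyl group, H4 and O8, and O8 carries H8. In the partner molecule, C1 is a carbonyl carbon double-bonded to O6, and it bears a difluoromethyl group and a cyclopropyl group. Read across the arrow, H4-C4 and O8-H8 must break, while H4-C1 and H8-O6 form. C4-O8 rises to a double bond and C1-O6 drops to a single bond.

As drawn, from left to right, this step is an uncatalysed transfer of two hydrogens from an alcohol to a carbonyl group.

The saddle point and the minima on both sides were optimised at B3LYP-D3(BJ)/def2-SVP, and every other level here is a single point on those geometries. That leaves two open questions. How high is the barrier at each level? And what separates the two sides of the reaction?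

In what follows, energies are given in electronic energy at B3LYP-D3(BJ)/def2-SVP in the gas phase and a barrier is counted from the separated molecules, unless something else is named.

Take the shifts first, beginning with the three levels that share one basis set. The name closest to the geometry's own level comes at the start: set against B3LYP-D3(BJ)/def2-SVP, B3LYP/def2-SVP//B3LYP-D3(BJ)/def2-SVP raises the barrier, counted from the separated molecules, by 5.9 kcal/mol; both barriers are in electronic energy in the gas phase. Next in line, set against B3LYP-D3(BJ)/def2-SVP, PBE0-D3(BJ)/def2-SVP//B3LYP-D3(BJ)/def2-SVP lowers the barrier, counted from the separated molecules, by 2.4 kcal/mol; both barriers are in electronic energy in the gas phase. With another functional on that basis set, set against B3LYP-D3(BJ)/def2-SVP, ωB97X-D/def2-SVP//B3LYP-D3(BJ)/def2-SVP raises the barrier, counted from the separated molecules, by 3.1 kcal/mol; both barriers are in electronic energy in the gas phase. The final level differs in both functional and basis set, and there set against B3LYP-D3(BJ)/def2-SVP, ωB97M-V/def2-TZVP//B3LYP-D3(BJ)/def2-SVP raises the barrier, counted from the separated molecules, by 9.3 kcal/mol; both barriers are in electronic energy in the gas phase.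

Now the barriers themselves, in the same order. For the transfer of H4 and H8, the calculation starts from a barrier that comes to 18.6 kcal/mol above the separated molecules, in electronic energy at B3LYP-D3(BJ)/def2-SVP in the gas phase. Then comes a barrier that comes to 24.5 kcal/mol above the separated molecules, in electronic energy at B3LYP/def2-SVP//B3LYP-D3(BJ)/def2-SVP in the gas phase. Next stands a barrier that comes to 16.2 kcal/mol above the separated molecules, in electronic energy at PBE0-D3(BJ)/def2-SVP//B3LYP-D3(BJ)/def2-SVP in the gas phase. The third single point gives a barrier that comes to 21.7 kcal/mol above the separated molecules, in electronic energy at ωB97X-D/def2-SVP//B3LYP-D3(BJ)/def2-SVP in the gas phase. The final one gives a barrier that comes to 27.9 kcal/mol above the separated molecules, in electronic energy at ωB97M-V/def2-TZVP//B3LYP-D3(BJ)/def2-SVP in the gas phase.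

That leaves the two sides of the reaction, taken level by level in the same order. The calculation starts here from a reaction energy that comes to 0.1 kcal/mol between the separate, relaxed molecules of the two sides, in electronic energy at B3LYP-D3(BJ)/def2-SVP in the gas phase. Then comes a reaction energy that comes to 0.7 kcal/mol between the separate, relaxed molecules of the two sides, in electronic energy at B3LYP/def2-SVP//B3LYP-D3(BJ)/def2-SVP in the gas phase. Next stands a reaction energy that comes to -0.1 kcal/mol between the separate, relaxed molecules of the two sides, in electronic energy at PBE0-D3(BJ)/def2-SVP//B3LYP-D3(BJ)/def2-SVP in the gas phase. The third single point gives a reaction energy that comes to -0.4 kcal/mol between the separate, relaxed molecules of the two sides, in electronic energy at ωB97X-D/def2-SVP//B3LYP-D3(BJ)/def2-SVP in the gas phase. The final one gives a reaction energy that comes to -0.4 kcal/mol between the separate, relaxed molecules of the two sides, in electronic energy at ωB97M-V/def2-TZVP//B3LYP-D3(BJ)/def2-SVP in the gas phase.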